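In `CC(=O)[C:1]#[N+:9][S-:5].C[C:4](c1ncco1)=[O:8]>>CC(=O)[C:1]1=[N:9][S:5][O:8][C@@:4]1(C)c1ncco1`, an acetyl group sits on C1, the carbon end of the chain of C1, N9 and S5, and the drawing places a formal positive charge on N9 and a formal negative charge on S5. The other molecule is a ketone: its carbonyl carbon C4 bears a methyl group and an oxazole ring, attached through the ring carbon that lies between the ring nitrogen and the ring oxygen, and its carbonyl oxygen is O8. The step drawn here, read from left to right, is a 1,3-dipolar cycloaddition of a nitrile sulfide to a carbonyl group. This way round is one of two ways in which these two partners could add; calculation alone does not settle which way such partners take in an experiment. Two bonds form: C1-C4 joins the carbon end of the chain to the carbonyl carbon, and S5-O8 joins the sulfur end to the carbonyl oxygen. In the same step, the triple bond C1-N9 drops to a double bond, and the double bond C4-O8 drops to a single bond. The product is new in its five-membered ring of C1, N9, S5, O8 and C4, and it carries no formal charges. In that ring, C1 bears the acetyl group, S5 bears only N9 and O8, and C4 is a stereocentre bearing the methyl group and the oxazole ring. The two barriers told here count from the separated molecules; in this class two molecules meet at the saddle point; all at B3LYP-D3(BJ)/def2-SVP, geometries and harmonic frequencies too, as ideal gases at 298.15 K and 1 atm each. From electronic to Gibbs free energy a barrier adds three changes: zero-point energy, thermal enthalpy, and entropy times minus the temperature. On this step a correction of +14.4 kcal/mol links the electronic barrier, 15.7 kcal/mol, to the barrier in free energy, 30.1 kcal/mol. By itself the entropy term is +14.2 kcal/mol: two molecules that moved freely are one unit at the saddle point, and that motion is now vibration. In the 52 steps counted for this class the median correction is +13.8 kcal/mol, four in five from +12.3 kcal/mol to +15.1 kcal/mol; this step's correction lies inside that range. With only the electronic barrier of a further step in hand: add 13.8 kcal/mol, keep 1.5 kcal/mol as margin; at least four of five counted steps lay inside. This step's own sum, 29.5 kcal/mol, misses the computed 30.1 kcal/mol by 0.6 kcal/mol: inside the margin.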